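How far along its path does the saddle point of this step lie, how does that go with the reaction energy, and where does the step stand among its like?

At the reactant end of the path, before any bond has started to change, the molecule is a substituted cyclobutene, and the step as drawn is `Clc1cccc([C@H:2]2[CH:8]=[CH:3][CH2:4]2)c1>>Clc1cccc(/[CH:2]=[CH:8]/[CH:3]=[CH2:4])c1`. The step drawn here, read from left to right, is an electrocyclic ring opening of a cyclobutene.

The reactant holds a four-membered ring of carbon atoms. Read around the ring, the atoms are C2, C8, C3 and C4, and C4 closes back onto C2. C8-C3 is the ring's one double bond, and C8 and C3 each carry one hydrogen. The other three ring bonds, C2-C8, C3-C4 and C2-C4, are single. C4 is a methylene group, bonded to C3 and to C2. C2 is the one stereocentre of the molecule and is drawn with a defined configuration. It bears one hydrogen and a meta-chlorophenyl group, and a carbon of that benzene ring is bonded directly to C2. The chlorine sits on the benzene ring, meta to that attachment. Of the four labelled atoms, C2 alone carries a group other than hydrogen, and C8, its neighbour in the ring, carries just its hydrogen.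

The product is an isomer of the reactant: an open chain of the same four carbon atoms, running C2, C8, C3, C4, with two double bonds. C2 keeps its hydrogen and its meta-chlorophenyl group, so the benzene ring is attached directly to one end of the diene. The stereocentre at C2 is gone. The double bond C2-C8 is drawn trans, with the benzene ring and C3 on opposite sides of it. C4 is now a terminal methylene group, bonded to C3 alone among the labelled atoms.

One bond breaks between these structures: C2-C4 breaks, and the ring opens. Three further bonds change their order. C2-C8 rises to a double bond. C3-C4 rises to a double bond. C8-C3 drops to a single bond. The benzene ring, the chlorine and every hydrogen keep the bonds they have in the reactant.

At B3LYP-D3(BJ)/def2-SVP in the gas phase: electronic energies, counted from the minimum at the reactant end of the path; a bond's progress is the share made of its change in Wiberg bond order between the path's two ends. The barrier comes to 27.6 kcal/mol, the reaction energy to -13.3 kcal/mol. The saddle point in numbers: C2-C4 2.15 Å (bond order 0.57). At the saddle point the breaking bond has come 45% of its way; its class, 210 steps computed alike, has a median of 45%, with eight of ten from 41% to 49%: this step lies inside that span. Up to a reaction energy of -9.5 kcal/mol, their median, these steps make up the more downhill half, with saddle points at a median of 46%; the other half at 43%: 3 points apart, the more downhill half the further along, but step by step no tie bears it out (a correlation of +0.08 between reaction energy and progress): in this class the two halves do not part clearly; this step is of the more downhill half. Taken class by class, 87 classes computed alike: the classes' saddle points lie at a median of 27% in the third with the most downhill median reaction energies (-107.9 kcal/mol to -31.5 kcal/mol), 39% in the middle third, 51% in the third at the uphill end (-9.5 kcal/mol to +39.7 kcal/mol); this step's class, at -9.5 kcal/mol, belongs to the last third; for related steps textbooks know this direction, the more downhill the earlier the saddle point, as the Hammond postulate; inside this step's own class, as said, the halves do not show it. Eight of ten or more of the steps of this step's class keep within 4 points of its median; allow for as much on a next step of the class.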